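Which bonds change in the step `O[C@@H]1[C@H]([C@H:6]([C@@H:3](CC(=O)OC)[O:4][C:1](=[O:8])C)O[C@H]1c1ccccc1)O>>[C:6]1(=[CH:3]\CC(=O)OC)/O[C@@H](c2ccccc2)[C@H](O)[C@H]1O.C[C:1]([OH:8])=[O:4]`, what does its transition state look like, and how high is its barrier?

C3 carries the acetate oxygen O4 and a methylene group that bears the methyl ester. The reactant holds a five-membered ring of four carbons and one oxygen, with a phenyl group and two hydroxyl groups on it. C6, the neighbour of C3, is a ring carbon that carries H6 and the ring oxygen.

This is a loss of acetic acid from an acetate.

O8-H6 forms, and C3-O4 and C6-H6 break. C1-O8 drops to a single bond, while O4-C1 and C3-C6 each rise to a double bond.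

The forecaster reasoned that cleavage of C3-O4 should run ahead of the proton transfer. It expected C3-O4 to be greatly stretched at the saddle point. It expected the proton to be in flight and somewhat closer to O8 than to C6. The forecaster reasoned that the ester group and the ring oxygen should withdraw electrons and leave a developing cation at C3 poorly stabilised. It expected this to raise the barrier. It also reasoned that H6 should be somewhat activated on a carbon bearing oxygen and that the forming enol ether should give some late stabilisation. The forecaster concluded that these effects should nearly cancel and leave a slight net rise in the barrier.

The bonds that break measure C3-O4 at 1.44 Å at the path's start and C6-H6 at 1.09 Å at the path's reactant end. The bond that forms measures O8-H6 at 0.98 Å at the product end of the path. The saddle point shows O8-H6 at 1.36 Å and C3-O4 at 2.05 Å and C6-H6 at 1.29 Å. The guess that the proton would be closer to O8 than to C6 did not hold. On the carbon-oxygen distance, the guess of 2.12 Å for C3-O4 was 0.07 Å too long. The forecast of 1.28 Å for O8-H6 was 0.08 Å too short.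

GFN2-xTB supplied the Wiberg bond orders. Around H6, the saddle point has a bond order of 0.33 for O8-H6 at the saddle and a bond order of 0.46 for C6-H6. The bond to the departing oxygen shows a bond order of 0.29 for C3-O4. Inside the acetate unit, the two carbon-oxygen bonds show a bond order of 1.41 for C1-O8 and a bond order of 1.48 for O4-C1. The carbon-carbon bond between the reacting centres shows a bond order of 1.34 for C3-C6.

How high is the climb to this saddle point?

OrbMol v2 (a neural network potential) produced coordinates and energies. The potential aims to copy ωB97M-V with def2-TZVPD. A small network trained on similar steps at the potential's target DFT level corrected each electronic energy. Counting starts at the reactant-side minimum, in gas-phase electronic energy.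

The calculation puts the step at a 52.1 kcal/mol barrier. The blind guess of 47.0 kcal/mol for the barrier ended up 5.1 kcal/mol too low. For the step as a whole, the computed result is an energy of reaction of 6.0 kcal/mol from one end of the path to the other, with the products together as one complex. The barrier comes from a single initial conformer. The electronic energies include no zero-point energy, while a hydrogen moves in this step.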